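`Fc1ccc([C:5]#[N+:1][O-:6])cc1.FC(F)(F)[C:2]#[CH:4]>>Fc1ccc(-[c:5]2[n:1][o:6][cH:4][c:2]2C(F)(F)F)cc1`

`Fc1ccc([C:5]#[N+:1][O-:6])cc1.C1CC1[C:2]#[CH:4]>>Fc1ccc(-[c:5]2[n:1][o:6][cH:4][c:2]2C2CC2)cc1`

Each of the two reactions drawn here, read from left to right, is a 1,3-dipolar cycloaddition of a nitrile oxide to an alkyne.

The one change between the two structures lies in the group on C2: the trifluoromethyl member carries there a carbon atom bearing three fluorine atoms, and the cyclopropyl member a three-membered carbon ring joined through one of its ring carbons. All other atoms are common to both reactions. The nitrile oxide is the same molecule in each: a chain of C5, N1 and O6, drawn with a triple bond C5-N1, a formal positive charge on N1 and a formal negative charge on O6. C5 carries a para-fluorophenyl ring, whose fluorine atom stands well away from the reacting atoms. The other partner in each case is a terminal alkyne, with C2 and C4 joined by a triple bond and a hydrogen atom on C4. Two bonds form, C5-C2 and O6-C4, and no bond breaks as drawn. C5-N1 and C2-C4 are drawn as triple bonds in the reactants and as double bonds in the product. The varied group is bonded directly to C2, an atom that receives a new bond, and stands next to C4, which receives the other. Each product is an isoxazole, a five-membered ring running C5, N1, O6, C4, C2, with the para-fluorophenyl ring on C5, the varied group on C2 and the hydrogen atom on C4.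

Both levels use one set of geometries, optimised at B3LYP-D3(BJ)/def2-SVP; the barriers are given in electronic energy, in the gas phase; a gap is called only where it is larger than 1.0 kcal/mol; the two barriers have the same kind of zero: the separated molecules.

The barriers at M06-2X/def2-TZVP are 14.0 kcal/mol for the trifluoromethyl member and 19.3 kcal/mol for the cyclopropyl member, a gap of 5.3 kcal/mol with the trifluoromethyl member as the lower.

At ωB97M-V/def2-TZVP the calculation gives 10.5 kcal/mol for the trifluoromethyl member and 15.6 kcal/mol for the cyclopropyl member: the two lie 5.1 kcal/mol apart, and the trifluoromethyl member has the lower barrier.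

Set against M06-2X/def2-TZVP, ωB97M-V/def2-TZVP moves the trifluoromethyl member's barrier by -3.5 kcal/mol and the cyclopropyl member's by -3.7 kcal/mol; the cyclopropyl member's barrier less the trifluoromethyl member's makes a gap of +5.3 kcal/mol before the change and of +5.1 kcal/mol after, a move of 0.2 kcal/mol.

Across 182 counted pairs of 139 reactions in this class, a single barrier moves by a median of 3.1 kcal/mol, the gap of a pair by a median of 0.2 kcal/mol, signs left aside; eight of ten gaps stay within 0.5 kcal/mol; counted over the 95 pairs whose gap is called at M06-2X/def2-TZVP: the same order at ωB97M-V/def2-TZVP in 88, the other order in none, too close to call in 7; the count takes in this pair too.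

Should a further pair of this class come up, carry the gap over from M06-2X/def2-TZVP to ωB97M-V/def2-TZVP unchanged and allow 0.5 kcal/mol, which covers eight cases of ten; the barriers themselves move at least twice as far: 3.1 kcal/mol in the median against 0.2 kcal/mol; these numbers leave aside how near either level comes to the truth.

For this pair the gap's move is 0.2 kcal/mol: within the 0.5 kcal/mol that covers eight cases of ten; the order of the two holds, with the trifluoromethyl member the lower at M06-2X/def2-TZVP as at ωB97M-V/def2-TZVP.

How often such an estimate holds was counted on some computed cases of the class; for further cases it may hold less often.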